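How high is the barrier of the step `COC(=O)[C:9]1=[CH:5][C@H:2]2[C@H](F)C[C@@H:3]1[O:8][C:6]2=O>>COC(=O)[C:9]1=[CH:3]C[C@@H](F)[CH:2]=[CH:5]1.O=[C:6]=[O:8]`, and what does that height depend on? C9 carries the methyl ester group and is double-bonded to C5. C2 and C3 are the bridgeheads of the bicyclic lactone. C2 holds the carbonyl carbon C6, C3 holds the ring oxygen O8, and O8 is bonded to C6. The fluorine sits on the ring carbon adjacent to C2, and a methylene group links that carbon to C3. The bonds C2-C6 and C3-O8 break, and O8-C6 rises to a double bond in carbon dioxide. In the ring, C2-C5 rises to a double bond, C9-C3 rises to a double bond, and C5-C9 drops to a single bond.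

The step drawn here, read from left to right, is a retro-Diels-Alder loss of carbon dioxide from the bicyclic adduct of a 2-pyrone and an alkene.

The forecaster reasoned that carbon dioxide would be an exceptionally stable fragment to lose. It expected the product diene to gain conjugation with the ester group. Bond breaking should still dominate the transition state, and the ester and the fluorine should do little to stabilise it. For the energy of the whole step, the forecaster expected the two strong carbon-oxygen double bonds of carbon dioxide to make the reaction clearly exothermic. It expected the loss of two single bonds against one new ring pi bond to limit that gain.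

What follows is electronic energy at ωB97M-V/def2-TZVP on geometries from B3LYP-D3(BJ)/def2-SVP in the gas phase, with each barrier counted from the reactant at its lowest located minimum, wherever nothing else is named. The calculation finds a 37.9 kcal/mol barrier above the reactant at its lowest located minimum, in electronic energy at ωB97M-V/def2-TZVP//B3LYP-D3(BJ)/def2-SVP in the gas phase. The blind forecast of 31.0 kcal/mol for the barrier in electronic energy above the reactant at its lowest located minimum at ωB97M-V/def2-TZVP//B3LYP-D3(BJ)/def2-SVP in the gas phase came out 6.9 kcal/mol too low.

The answer depends first on the kind of energy. The first correction gives a 35.2 kcal/mol barrier above the reactant at its lowest located minimum, in electronic energy with zero-point energy at ωB97M-V/def2-TZVP//B3LYP-D3(BJ)/def2-SVP in the gas phase. The enthalpy of activation is the enthalpy of the transition state minus that of the reactant, which adds the thermal terms to the electronic energy and the zero-point energy. Next comes a 35.6 kcal/mol barrier above the reactant at its lowest located minimum, in enthalpy at ωB97M-V/def2-TZVP//B3LYP-D3(BJ)/def2-SVP in the gas phase. Then the entropy term enters, with a 34.9 kcal/mol barrier above the reactant at its lowest located minimum, in free energy (harmonic, 1 atm) at ωB97M-V/def2-TZVP//B3LYP-D3(BJ)/def2-SVP in the gas phase. A separate treatment of the low modes gives a 34.9 kcal/mol barrier above the reactant at its lowest located minimum, in free energy (low modes after Grimme, 1 atm) at ωB97M-V/def2-TZVP//B3LYP-D3(BJ)/def2-SVP in the gas phase. The change of standard state appears in a 34.9 kcal/mol barrier above the reactant at its lowest located minimum, in free energy (harmonic, 1 M) at ωB97M-V/def2-TZVP//B3LYP-D3(BJ)/def2-SVP in the gas phase and in a 34.9 kcal/mol barrier above the reactant at its lowest located minimum, in free energy (low modes after Grimme, 1 M) at ωB97M-V/def2-TZVP//B3LYP-D3(BJ)/def2-SVP in the gas phase.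

The answer depends also on the starting point of the count. The path itself begins at its own minimum at the reactant end, a starting point of its own. From there the count gives a 37.4 kcal/mol barrier above the minimum at the reactant end of the path, in electronic energy at ωB97M-V/def2-TZVP//B3LYP-D3(BJ)/def2-SVP in the gas phase.

Where does the step lead? The path ends with a -7.9 kcal/mol reaction energy between the minima at the two ends of the path, in electronic energy at ωB97M-V/def2-TZVP//B3LYP-D3(BJ)/def2-SVP in the gas phase. The same two ends show a -10.7 kcal/mol reaction energy between the minima at the two ends of the path, in electronic energy at B3LYP-D3(BJ)/def2-SVP in the gas phase. The step also has a -3.3 kcal/mol reaction energy between the separate, relaxed molecules of the two sides, in electronic energy at ωB97M-V/def2-TZVP//B3LYP-D3(BJ)/def2-SVP in the gas phase. The blind forecast of -15.0 kcal/mol for the reaction energy in electronic energy between the separate, relaxed molecules of the two sides at ωB97M-V/def2-TZVP//B3LYP-D3(BJ)/def2-SVP in the gas phase came out 11.7 kcal/mol too low.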